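In `C[N+:4](=[CH2:6])[N-:2]C(=O)c1ccccc1`, N2 bears a benzoyl group, N4 bears a methyl group and C6 is a methylene end. The alkyne `CS[C:3]#[CH:9]` has a methylthio group on C3 and a hydrogen on C9. In `C[C:3]#[CH:9]`, a methyl group stands on C3 in place of the methylthio group. The reaction of the methylthio member is drawn as `C[N+:4](=[CH2:6])[N-:2]C(=O)c1ccccc1.CS[C:3]#[CH:9]>>CS[C:3]1=[CH:9][N:2](C(=O)c2ccccc2)[N:4](C)[CH2:6]1`. C6-C3 forms and N2-C9 forms, while C6-N4 drops to a single bond and C3-C9 drops to a double bond. The ring of the product `CS[C:3]1=[CH:9][N:2](C(=O)c2ccccc2)[N:4](C)[CH2:6]1` has five members. The varied group sits on C3, an atom that gains a bond.

The forecaster reasoned that the substituent alone would create any difference in barrier. It reasoned that negative character would gather on C3 if N2-C9 led. A methyl group would do nothing helpful for that negative character. The forecaster thought that a methylthio group would accommodate it through the polarizable sulfur. It also reasoned that the sulfur lone pair would raise the energy of the alkyne pi system and narrow the frontier-orbital gap with the dipole. The forecaster expected the methylthio member to have the lower barrier, and it reasoned that the gap would come from a secondary electronic effect.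

Energies are given in electronic energy at ωB97M-V/def2-TZVP//B3LYP-D3(BJ)/def2-SVP in the gas phase and a barrier is counted from the separated molecules, unless something else is named. The blind forecast that the methylthio member would have the lower barrier holds: the barrier in electronic energy above the separated molecules at ωB97M-V/def2-TZVP//B3LYP-D3(BJ)/def2-SVP in the gas phase for the methylthio member, 9.3 kcal/mol, is lower than that for the methyl member, 14.6 kcal/mol. As to the size of the difference, the blind forecast of 2.5 kcal/mol for the gap by which the methylthio member would lie below the other, both barriers taken in electronic energy above the separated molecules at ωB97M-V/def2-TZVP//B3LYP-D3(BJ)/def2-SVP in the gas phase, came out 2.8 kcal/mol too small. In the calculation, the barrier in electronic energy above the separated molecules at ωB97M-V/def2-TZVP//B3LYP-D3(BJ)/def2-SVP in the gas phase of the methylthio member lies 5.3 kcal/mol below that of the methyl member.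

Next come the two transition states. By bond order is meant the Wiberg bond order in the IAO basis, by charge the IAO charge, at B3LYP-D3(BJ)/def2-SVP. Across the pair, the transition state is early in both members. Attention turns to C6-C3, the new bond at the carbon that carries the group. Here C6-C3 has made 31% of its change in bond order at the transition state of the methyl member, and C6-C3 has made 26% of its change in bond order at the transition state of the methylthio member. For the methylthio member alone, the two new bonds can be set against each other: at the transition state of the methylthio member, C6-C3 and N2-C9 are about equally far along. The two members are about the same in the share of its change in bond order that N2-C9 has made, the charge on C6 and the charge on N2, all at the transition state.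

The alkyne carbons remain. On the carbon that carries the group, the charge on C3 at the transition state of the methyl member, -0.07 e, is more positive than that at the transition state of the methylthio member, -0.26 e. At C9, the methyl member shows a charge of -0.18 e on C9 at the transition state of the methyl member, and the methylthio member shows a charge of -0.20 e on C9 at the transition state of the methylthio member.

The step ends at the ring products `CSC1=CN(C(=O)c2ccccc2)N(C)C1` and `CC1=CN(C(=O)c2ccccc2)N(C)C1`, and the reaction energy in electronic energy between the separate, relaxed molecules of the two sides at ωB97M-V/def2-TZVP//B3LYP-D3(BJ)/def2-SVP in the gas phase for the methylthio member, -61.3 kcal/mol, is lower than that for the methyl member, -58.7 kcal/mol. A second pair of barriers stands beside the first: the barrier in electronic energy above the separated molecules at B3LYP-D3(BJ)/def2-SVP in the gas phase for the methylthio member, 4.9 kcal/mol, is lower than that for the methyl member, 10.0 kcal/mol.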